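`CC[C:1](CC)=[O+:7][O-:2].CC[OH:8]`

Trust nothing that is not drawn. On the left stands a chain of three heavy atoms, C1, O7 and O2. C1 carries two ethyl groups, holds no hydrogen, and has a double bond to O7. O7 is drawn with a plus sign and is joined to O2, which is drawn with a minus sign and has O7 as its sole neighbour. The other partner is an alcohol: O8 carries one ethyl group and H8, and H8 is the sole hydrogen on an oxygen anywhere in the drawing.

The reaction as drawn is `CC[C:1](CC)=[O+:7][O-:2].CC[OH:8]>>CC[C:1](CC)([O:7][OH:2])[O:8]CC`.

As drawn, from left to right, this step is an addition of the O-H bond of a single water or alcohol molecule across a carbonyl oxide, computed in the gas phase.

Now count what has to change. Two bonds form, C1-O8 and O2-H8, and one breaks, O8-H8. C1-O7 drops to a single bond. On the right-hand side C1 carries four groups: the two ethyl groups, O7 and O8. O2 now holds the former H8, and neither a plus sign nor a minus sign remains. That is the bookkeeping of the drawing, and it says nothing yet about the route between the two sides.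

The setting, unless another is named: electronic energy, B3LYP-D3(BJ)/def2-SVP, the gas phase, with a barrier measured from the complex of the two partners. The charges are IAO charges and the bond orders are of Wiberg's kind, in the IAO basis.

What separates O8 from C1, and H8 from O2, at the opening of the stretch where the bonds change? The point at 4% of the stretch of the path in which the bonds change has an electronic energy at B3LYP-D3(BJ)/def2-SVP in the gas phase of 4.4 kcal/mol above the complex of the two partners, with 2.33 Å for C1-O8 (bond order 0.11), 1.71 Å for O2-H8 (0.15), 1.00 Å for O8-H8 (0.73).

Where does the transition state lie? The transition state lies at 35% of the stretch of the path in which the bonds change.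

And how high does it stand? The climb comes out as a barrier of 7.3 kcal/mol in electronic energy above the complex of the two partners at B3LYP-D3(BJ)/def2-SVP in the gas phase. Beside it stands a barrier of 6.5 kcal/mol in electronic energy above the complex of the two partners at ωB97M-V/def2-TZVP//B3LYP-D3(BJ)/def2-SVP in the gas phase.

How far have the bonds come at that transition state? Judged by how far the bond changes have come at the transition state, 29% on average (under 40% early, over 60% late), the transition state is early; the per cent of the stretch says where it lies on the way, which is another measure.

Now H8, the atom that changes partners. Do O2-H8 and O8-H8 change one after the other, or together? Along the path O2-H8 and O8-H8 change together.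

How do those two bonds compare at the transition state? O2-H8 and O8-H8 are about equally far along at the transition state.

Where does each of them reach the midpoint of its change? O2-H8 reaches half of its change at 42% of the stretch of the path in which the bonds change, and O8-H8 reaches half of its change at 42% of that stretch.

And what of C1-O8, the bond that joins the two partners? C1-O8 reaches half of its change at 44% of that stretch.

Along the path the bonds change in one stage.

What is left of O8-H8 at the last point worth inspecting, and what has become of C1-O8 and O2-H8 there? The point at 98% of the stretch of the path in which the bonds change has an electronic energy at B3LYP-D3(BJ)/def2-SVP in the gas phase of 23.5 kcal/mol below the complex of the two partners, with 1.46 Å for C1-O8 (bond order 0.91), 0.98 Å for O2-H8 (0.80), 1.85 Å for O8-H8 (0.07).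

From the point at 98% of that stretch the energy has 4.1 kcal/mol yet to fall to the minimum at the product end of the path. The calculation finds a reaction energy that comes to -27.6 kcal/mol in electronic energy between the minima at the two ends of the path at B3LYP-D3(BJ)/def2-SVP in the gas phase.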